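The reactant end of the path holds two molecules. One is the diazo compound `[CH2:4]=[N+:3]=[N-:8]`: a methylene carbon, C4, is double-bonded to the central nitrogen N3, which carries the positive formal charge, and N3 is double-bonded in turn to the terminal nitrogen N8, which carries the negative one. The other is the alkyne `Fc1ccccc1C[C:2]#[CH:9]`: C2 and C9 share a triple bond, C9 bears a hydrogen, and C2 bears a methylene group that links it to a benzene ring with a fluorine on the carbon next to the point of attachment. The step as drawn is `[CH2:4]=[N+:3]=[N-:8].Fc1ccccc1C[C:2]#[CH:9]>>Fc1ccccc1C[C:2]1=[CH:9][N:8]=[N:3][CH2:4]1`.

As drawn, from left to right, this step is a 1,3-dipolar cycloaddition of a diazo compound to an alkyne.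

Setting the two sides against each other gives the changes in the bonds. Two bonds form, C4-C2 and N8-C9. The product `Fc1ccccc1C[C:2]1=[CH:9][N:8]=[N:3][CH2:4]1` holds a ring of five atoms. Going round it, C2 is joined to C9, C9 to N8, N8 to N3, N3 to C4, and C4 back to C2. C4-N3 drops to a single bond. C2-C9, a triple bond in the alkyne, is a double bond in the product. The hydrogen stays on C9, and the methylene group with its fluorinated benzene ring stays on C2, outside the new ring. N3 and N8 carry no formal charge in the product.

Two conventions apply from here on. Unless something else is named, an energy here is an electronic energy at B3LYP-D3(BJ)/def2-SVP in the gas phase and a barrier is counted from the complex of the two partners. The charges are IAO charges and the bond orders are of Wiberg's kind, in the IAO basis.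

On the climb, the atoms to look at are C4 and C2, the pair that joins carbon to carbon, and N8 and C9, the pair that joins nitrogen to carbon. At 24% of the stretch of the path in which the bonds change, the electronic energy at B3LYP-D3(BJ)/def2-SVP in the gas phase is 17.0 kcal/mol above the complex of the two partners, with C4-C2 at 2.33 Å (bond order 0.23), N8-C9 at 2.39 Å (0.20).

Where does the transition state lie? 31% of the stretch of the path in which the bonds change lies before the transition state.

How high is the transition state? The computed climb comes out as a barrier of 17.6 kcal/mol above the complex of the two partners, in electronic energy at B3LYP-D3(BJ)/def2-SVP in the gas phase, next to a barrier of 19.8 kcal/mol above the complex of the two partners, in electronic energy at ωB97M-V/def2-TZVP//B3LYP-D3(BJ)/def2-SVP in the gas phase.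

How far have the two forming bonds come at the transition state? The two forming bonds have made 27% of their change in bond order at the transition state, on average: by that measure (under 40% early, over 60% late) it is early; where it lies on the way, in per cent of the stretch, is another measure. Along the path the bonds change in one stage.

Beyond the transition state, the pairs to look at once more are C4 with C2 and N8 with C9. At 77% of the stretch of the path in which the bonds change, the electronic energy at B3LYP-D3(BJ)/def2-SVP in the gas phase is 21.0 kcal/mol below the complex of the two partners, with C4-C2 at 1.64 Å (bond order 0.92), N8-C9 at 1.89 Å (0.80).

The point at 77% of that stretch is not the path's end: its energy stands 30.1 kcal/mol above the minimum at the product end of the path. The calculation gives a -51.1 kcal/mol reaction energy between the minima at the two ends of the path, in electronic energy at B3LYP-D3(BJ)/def2-SVP in the gas phase.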